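A: On seeing `CCCC(C)(O)C=O` turn into `CC1CC(C)(O)C1O`, the forecaster thought of a closed-shell hydrogen transfer coupled to a ring closure. The labelled reaction is `CC(O)(C[CH2:4]C)[CH:1]=[O:3]>>CC1(O)C[CH:4](C)[CH:1]1[OH:3]`.

B: Read the bonds off for me.

A: C4-C1 forms and closes a ring of four carbons in the product. O3-H4 forms, C4-H4 breaks, and C1-O3 drops to a single bond.

B: What did the forecaster make of the cost?

A: The forecaster reasoned that a strong carbon-hydrogen bond and the carbonyl pi bond would have to be paid for while the new bonds were still weak. It reasoned that no ionic or radical help would be available. The methyl group on C4 and the substituted carbon in the tether were expected to help only slightly. The forecaster concluded that the barrier should stay out of thermal reach.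

B: And the look of the saddle point?

A: The forecaster argued that the small ring should make the product the costlier side. It reasoned that the transition state should therefore look like the product, that is, late. The new carbon-carbon contact was expected to be already close, and the carbon-hydrogen bond was expected to be clearly stretched.

B: Then to the computed geometry. Where does the carbon-carbon contact stand?

A: The optimised saddle point, in which the reacting atoms form a ring of four atoms, has a C4-C1 distance of 1.88 Å at the transition state, against a C4-C1 distance of 1.55 Å at the product end of the path. On that distance: the blind forecast of 2.15 Å for C4-C1 at the transition state is 0.27 Å longer than the calculated value.

B: What about the bond to the moving hydrogen?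

A: It starts from a C4-H4 distance of 1.10 Å at the reactant end of the path, and the calculation finds a C4-H4 distance of 1.47 Å at the transition state. The forecast of 1.40 Å for C4-H4 is 0.07 Å shorter than the calculated value and counts as a hit.

B: Which motion carries the system over the top?

A: The saddle point has a single imaginary frequency of 1945i cm-1. Within that mode, of the stretching of the three forming and breaking bonds in the imaginary mode, C4-H4 makes up 56%, and of the stretching of the three forming and breaking bonds in the imaginary mode, O3-H4 makes up 43%.

B: How high is it? State the convention before any energy.

A: The convention: barriers are counted from the minimum at the reactant end of the path; unless something else is named they are given in electronic energy, in the gas phase, at M06-2X/def2-TZVP//B3LYP-D3(BJ)/def2-SVP. The climb from the open-chain aldehyde comes out as an 83.5 kcal/mol barrier in electronic energy above the minimum at the reactant end of the path at M06-2X/def2-TZVP//B3LYP-D3(BJ)/def2-SVP in the gas phase. As to the height, the blind forecast of 66.0 kcal/mol for the barrier in electronic energy above the minimum at the reactant end of the path at M06-2X/def2-TZVP//B3LYP-D3(BJ)/def2-SVP in the gas phase lies 17.5 kcal/mol under the calculated value.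

B: How far have the bonds come at that point? Define your measure.

A: Here by bond order is meant the Wiberg bond order in the IAO basis, by charge the IAO charge, at B3LYP-D3(BJ)/def2-SVP. By that measure C4-H4 has made 76% of its change in bond order at the transition state, while C4-C1 has made 53% of its change in bond order. For the bond to oxygen, O3-H4 has made 28% of its change in bond order.

B: And over all three?

A: On average the three forming and breaking bonds stand at 53% of their change in bond order. Concerning the place of the saddle point along the path, the blind forecast that the transition state would be late does not hold: the transition state is central.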